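What has to change before `[CH2:3]=[CH:5][O:8][C@@H:4]([CH:1]=[CH2:6])c1cccc(C#N)c1` can become `N#Cc1cccc(/[CH:4]=[CH:1]/[CH2:6][CH2:3][CH:5]=[O:8])c1`? One bond, C3-C6, forms between the two terminal methylene carbons. One bond, O8-C4, breaks at the carbon that carries the cyano-substituted ring. Around them the drawn structures shift their double bonds. C5-O8 rises to a double bond, and so the vinyl ether end turns into an aldehyde. C4-C1 rises to a double bond. C3-C5 drops to a single bond, and C1-C6 drops to a single bond. With labels, the whole step is `N#Cc1cccc([C@@H:4]([O:8][CH:5]=[CH2:3])[CH:1]=[CH2:6])c1>>N#Cc1cccc(/[CH:4]=[CH:1]/[CH2:6][CH2:3][CH:5]=[O:8])c1`.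

What shape does the saddle point take? In the optimised structure the reacting atoms C3, C5, O8, C4, C1 and C6 form a ring of six atoms, a chair.

A sceptic asks next what a barrier for this step means at all. A barrier is a number at some level, counted from some zero, so the convention has to be fixed. For everything below, the level is B3LYP-D3(BJ)/def2-SVP in the gas phase and the energies are given in electronic energy, unless something else is named; a barrier is counted from the reactant at its lowest located minimum. The saddle point and the minima on both sides were optimised there, and each other level is a single point on those geometries.

How high, then, is the climb at the geometry's own level, and what does each of the other levels make of it? According to the calculation, on the geometries optimised at B3LYP-D3(BJ)/def2-SVP, the saddle point's and those of the minima on both sides, the barrier in electronic energy above the reactant at its lowest located minimum in the gas phase comes to 24.6 kcal/mol at B3LYP-D3(BJ)/def2-SVP, 23.5 kcal/mol at B3LYP/6-31G(d), 30.4 kcal/mol at ωB97M-V/def2-TZVP and 30.2 kcal/mol at ωB97X-D/def2-TZVP.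

What of the energy of the reaction itself? At the geometry's own level the calculation finds a reaction energy of -21.3 kcal/mol in electronic energy between the separate, relaxed molecules of the two sides at B3LYP-D3(BJ)/def2-SVP in the gas phase. The single points yield a reaction energy of -24.0 kcal/mol in electronic energy between the separate, relaxed molecules of the two sides at B3LYP/6-31G(d)//B3LYP-D3(BJ)/def2-SVP in the gas phase. Next comes a reaction energy of -19.8 kcal/mol in electronic energy between the separate, relaxed molecules of the two sides at ωB97M-V/def2-TZVP//B3LYP-D3(BJ)/def2-SVP in the gas phase. The remaining one has a reaction energy of -21.5 kcal/mol in electronic energy between the separate, relaxed molecules of the two sides at ωB97X-D/def2-TZVP//B3LYP-D3(BJ)/def2-SVP in the gas phase.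

By how much, and in which direction, does each level differ from the geometry's own in the barrier? Taking the levels in the same order, in electronic energy in the gas phase, the change from B3LYP-D3(BJ)/def2-SVP to B3LYP/6-31G(d)//B3LYP-D3(BJ)/def2-SVP lowers the barrier, counted from the reactant at its lowest located minimum, by 1.2 kcal/mol. For the next, in electronic energy in the gas phase, the change from B3LYP-D3(BJ)/def2-SVP to ωB97M-V/def2-TZVP//B3LYP-D3(BJ)/def2-SVP raises the barrier, counted from the reactant at its lowest located minimum, by 5.8 kcal/mol. Finally, in electronic energy in the gas phase, the change from B3LYP-D3(BJ)/def2-SVP to ωB97X-D/def2-TZVP//B3LYP-D3(BJ)/def2-SVP raises the barrier, counted from the reactant at its lowest located minimum, by 5.5 kcal/mol.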